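The forecaster could see the two structures, the bonds that change, the level and the medium, and it could see no number from the calculation. The step as drawn is `COc1cccc([C:6](=[O:4])[CH:2]=[C:7]=[O:1])c1.C[C:9]#[CH:5]>>COc1cccc(-[c:6]2[o:4][c:9](C)[cH:5][c:7](=[O:1])[cH:2]2)c1`. As drawn, from left to right, this step is a [4+2] cycloaddition of an alpha-oxoketene with an alkyne to a 4H-pyran-4-one. Partner A is `COc1cccc([C:6](=[O:4])[CH:2]=[C:7]=[O:1])c1`, which bears O1, C2, O4, C6 and C7, and partner B is `[CH:5]#[C:9]C`, which bears C5 and C9.

What do the structures themselves show? C6 carries O4 as a carbonyl group and also bears the benzene ring with its methoxy group. C2 joins C6 to C7, and C7 carries O1 in the ketene unit. In partner B, C5 is the terminal carbon of the triple bond and C9 carries the methyl group. Two bonds form, O4-C9 and C7-C5. The product has a six-membered ring.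

How high should the barrier be? The forecaster reasoned that an alkyne with no activating group would be a sluggish partner. It reasoned that the reactive partner A and the stabilisation gained on ring closure would pull the other way. The forecaster inferred a definite figure for the climb above the complex of the two partners.

Where should the two new bonds stand at the saddle point? The forecaster judged C7 to be the most electrophilic site of partner A, so the electrons of the alkyne should reach it first. The forecaster thought the methyl group would help C9 carry partial positive charge, so C5 should attack C7 and C9 should end up bonded to O4. The forecaster concluded that C7-C5 would be well along and that O4-C9 would still be long.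

What should the transition state look like as a whole? The forecaster pictured a central transition state, with one bond part made, the other barely begun and a strongly exothermic ring closure.

Now to the calculation, and to the kind of path that joins the two ends. The path has a single stage.

How high is the barrier? Unless something else is named, an energy here is an electronic energy at ωB97M-V/def2-TZVP on geometries from B3LYP-D3(BJ)/def2-SVP in the gas phase, and a barrier is counted from the complex of the two partners. The calculation gives a 12.6 kcal/mol barrier in electronic energy above the separated molecules at B3LYP-D3(BJ)/def2-SVP in the gas phase. Next comes a 24.2 kcal/mol barrier in electronic energy above the complex of the two partners at ωB97M-V/def2-TZVP//B3LYP-D3(BJ)/def2-SVP in the gas phase. The blind forecast of 22.0 kcal/mol for the barrier in electronic energy above the complex of the two partners at ωB97M-V/def2-TZVP//B3LYP-D3(BJ)/def2-SVP in the gas phase was 2.2 kcal/mol too low.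

What does the whole step deliver in energy? The balance of the step is a reaction energy in electronic energy between the minima at the two ends of the path at ωB97M-V/def2-TZVP//B3LYP-D3(BJ)/def2-SVP in the gas phase that comes to -53.0 kcal/mol.

What does it cost each partner to reach the saddle point? The electronic distortion energy of partner B at B3LYP-D3(BJ)/def2-SVP in the gas phase, 9.1 kcal/mol, is smaller than that of partner A, 19.2 kcal/mol. Between the two partners in that geometry stands an electronic interaction energy of -15.6 kcal/mol between the two distorted partners at the transition state at B3LYP-D3(BJ)/def2-SVP in the gas phase.

How do the frontier orbitals of the two partners face each other? The gap from the HOMO of partner B to the LUMO of partner A at B3LYP-D3(BJ)/def2-SVP, 5.5 eV, is smaller than the gap from the HOMO of partner A to the LUMO of partner B at B3LYP-D3(BJ)/def2-SVP, 7.7 eV.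

Which way does charge move? The bond orders are of Wiberg's kind, in the IAO basis and the charges are IAO charges, at B3LYP-D3(BJ)/def2-SVP. Partner B has given up 0.22 e of charge at the transition state, and partner A has taken up 0.22 e of charge at the transition state.

Now the new bond at C7. The optimised structure has C7-C5 at 1.98 Å at the transition state. The forecast of 2.05 Å for C7-C5 was 0.07 Å too long, which counts as a hit.

The new bond at O4 is the remaining distance. In the same structure stands O4-C9 at 2.34 Å. The forecast of 2.55 Å for O4-C9 was 0.21 Å too long.

Where do these two distances end up? The product end of the path has C7-C5 at 1.47 Å at the product end of the path and O4-C9 at 1.36 Å.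

What has happened meanwhile to the bonds already present? The frame of partner A shows a C6-C2 bond order of 1.21 at the transition state, a C2-C7 bond order of 1.43 and an O4-C6 bond order of 1.59. At the same point the calculation has a C9-C5 bond order of 2.44 and a C7-O1 bond order of 1.90.

How far have the two new bonds come? The bond order of O4-C9 at the transition state, 0.12, is smaller than that of C7-C5, 0.39. C7-C5 stands at 37% of its change in bond order at the transition state, and O4-C9 stands at 11% of its change in bond order. On average the two forming bonds stand at 24% of their change in bond order. The blind forecast that the transition state would be central does not hold: this is an early transition state.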